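`C[C:2]1=[C:3](c2cccnc2)[CH2:9][C:8](=O)[O:7][CH2:4]1>>C[C:2]([C:3](c1cccnc1)=[CH2:9])=[CH2:4].O=[C:8]=[O:7]`

`CC(=O)O[C:3]1=[C:2](C)[CH2:4][O:7][C:8](=O)[CH2:9]1>>CC(=O)O[C:3]([C:2](C)=[CH2:4])=[CH2:9].O=[C:8]=[O:7]`

The pair shown is made of two reactions of a single class: each time, from left to right as drawn, a retro-hetero-Diels-Alder loss of carbon dioxide from a 3,6-dihydro-2-pyranone to a diene.

In both the 3-pyridyl member and the acetoxy member, the left-hand side is a single molecule with a six-membered ring of C2, C3, C9, C8, O7 and C4, in which C8 carries a carbonyl oxygen and C2 a methyl group. The right-hand side of each holds two molecules: a diene with the carbon chain C4, C2, C3, C9, and carbon dioxide, made up of C8, O7 and the carbonyl oxygen. C9-C8 breaks and C4-O7 breaks, and the ring is gone. C9-C3 rises to a double bond, C2-C4 rises to a double bond and O7-C8 rises to a double bond, while C3-C2 drops to a single bond. The one group that is changed stands on C3, itself an atom whose bonds change: in the ring on the left-hand side, and on an inner carbon of the diene on the right-hand side. In the 3-pyridyl member it is a pyridine ring, joined to C3 through a ring carbon with one carbon between that atom and the ring nitrogen. In the acetoxy member it is joined to C3 through a single-bonded oxygen, whose other bond goes to the carbonyl carbon of an acetyl unit.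

The structures of reactants and products were optimised once, in the gas phase, and both media use them; right-hand side less left-hand side, taken between the separate, relaxed molecules of the two sides: that is either member's reaction energy; neither the kind of energy nor the level changes: each number is an electronic reaction energy at B3LYP-D3(BJ)/def2-SVP; which member has the lower, that is the more negative, reaction energy is said only for differences above 1.0 kcal/mol.

Taken in the gas phase, the reaction energy is 4.2 kcal/mol in the 3-pyridyl member's case and 4.3 kcal/mol in the acetoxy member's: too close to call, the difference being 0.1 kcal/mol.

The 3-pyridyl member's reaction energy in a conductor-like polarizable continuum model of acetonitrile amounts to 8.5 kcal/mol, the acetoxy member's to 6.7 kcal/mol, so that the acetoxy member lies 1.8 kcal/mol lower.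

The difference, the acetoxy member's reaction energy less the 3-pyridyl member's, is what a formal exchange would cost or give: the acetoxy member's reaction forwards together with the 3-pyridyl member's backwards.

As the medium changes, the 3-pyridyl member's reaction energy shifts by +4.3 kcal/mol, the acetoxy member's by +2.4 kcal/mol; with its sign, the difference is +0.1 kcal/mol before and -1.8 kcal/mol after the change, 1.9 kcal/mol apart.

From 247 reactions of this class 300 pairs were formed and counted: the median sizes are 3.2 kcal/mol for the shift of a reaction energy and 0.5 kcal/mol for the change of a difference; in eight pairs out of ten the change stays at 1.0 kcal/mol or less; ranking is possible in the gas phase for 215 pairs: in the conductor-like model of acetonitrile the ranking comes out the same in 198, opposite in 1, too close to call in 16; the pairs counted for the class include this pair.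

If a further pair from the class is to be judged, take the difference as it stands in the gas phase and use that value in the conductor-like model of acetonitrile: eight pairs out of ten stay within 1.0 kcal/mol; of the 215 ranked pairs the ranking survives in 198; a difference changes by 0.5 kcal/mol in the median, a reaction energy on its own shifts by 3.2 kcal/mol: at least twice as much; the counts compare one setting with the other and give no verdict on the continuum model.

The rule, applied to this pair, misses by 1.9 kcal/mol, outside the 1.0 kcal/mol allowed; and a ranking is possible in the conductor-like model of acetonitrile (the acetoxy member lower) but not in the gas phase.

How often such an estimate holds was counted on some computed cases of the class; for further cases it may hold less often.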